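Bonds to make and break, with the labels on the atoms, from the drawing: `O=[C:9](O)[NH2:6].C[C:1](N)=[CH2:5]>>C[C:1](N)([CH2:5][C:9](=O)O)[NH2:6]`. In this step a carbon-carbon bond forms, a carbon-nitrogen bond forms, a carbon-nitrogen bond breaks and a carbon-carbon double bond becomes a single bond; the steps of its class, steps that start from two molecules, taken from a public data set and computed anew, all share this pattern of bonds between the same elements. For the class it counts which bonds change and which of them share an atom, nothing else in the molecules; no member has more than 10 non-hydrogen atoms. C5-C9 and C1-N6 are the two new bonds, C9-N6 breaks, and C1-C5 drops to a single bond. One molecule is carbamic acid: C9 carries a carbonyl oxygen, a hydroxyl group and the amino nitrogen N6, which has two hydrogens. The other is an enamine: C1 carries a methyl group and an amino group and is double-bonded to C5, a terminal methylene carbon. Each molecule brings a bonded pair of reacting atoms, C9 and N6 from the acid, C1 and C5 from the enamine, and at the saddle point these make up a ring of four atoms. In the product the new carbon-carbon link runs from the methylene carbon C5 to C9, which is now a carboxylic acid carbon with no nitrogen on it. C1 now has four single bonds, to the methyl group, to C5 and to two amino groups, one of them N6. On geometries from B3LYP-D3(BJ)/def2-SVP throughout: electronic energies in the gas phase, with barriers from the separated molecules. The barrier of this step: 43.2 kcal/mol at B3LYP/def2-SVP; 37.0 kcal/mol at B3LYP-D3(BJ)/def2-SVP; the move, -6.2 kcal/mol. Among the 217 steps of its class computed alike the median move is -7.1 kcal/mol; between -9.3 kcal/mol and -5.9 kcal/mol lie eight of ten: this step lies inside that span. What carries over to a next step computed alike is the barrier at B3LYP/def2-SVP plus the class's median, with an allowance of 2.2 kcal/mol, as an estimate of the barrier at B3LYP-D3(BJ)/def2-SVP: eight of ten or more of the counted steps lay inside. If nothing is added, this step's barrier at B3LYP/def2-SVP is 6.2 kcal/mol off the one at B3LYP-D3(BJ)/def2-SVP; adding the median gives 36.1 kcal/mol and leaves 0.9 kcal/mol: within the allowance. This step is itself among the 217 steps counted.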